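Good morning, everyone: today's reaction is `C[N-:2][N+:4]#[C:1]C(F)(F)F.COB(OC)[C:3]#[CH:6]>>COB(OC)[c:3]1[n:2](C)[n:4][c:1](C(F)(F)F)[cH:6]1`.

Which bonds have to be made, and which broken? Two new bonds form, C1-C6 and N2-C3, and no bond breaks outright. Three bonds that are already there, N4-N2, C1-N4 and C6-C3, stay in place and end up as bonds of the new ring.

Now take the left reactant, `C[N-:2][N+:4]#[C:1]C(F)(F)F`. Read along its chain and you meet a methyl group on N2, then N4, then C1, which carries the trifluoromethyl group. As drawn, N2 bears a formal negative charge and N4 a formal positive charge, and C1-N4 is a triple bond.

What about the right reactant, `[CH:6]#[C:3]B(OC)OC`? You see one triple bond, C6-C3. C6 carries a single hydrogen, and C3 carries a boron atom with two methoxy groups.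

Which atom pairs with which? The two ends of the chain are N2 and C1, and the two ends of the triple bond are C3 and C6. N2 takes C3, the carbon with the boron on it, and C1 takes C6, the carbon with the hydrogen on it.

Count the atoms of the product, `COB(OC)[c:3]1[cH:6][c:1](C(F)(F)F)[n:4][n:2]1C`, and you find a pyrazole, a five-membered ring of C3, N2, N4, C1 and C6. Walk around it. C3 bears the boron group, N2 keeps its methyl group, N4 has no substituent, C1 keeps the trifluoromethyl group, and C6 keeps its hydrogen. Does any atom leave? None does: both reactants go in whole and one molecule comes out. The two formal charges of the left reactant are gone from the product as drawn.

All of this is one step on the computed path, with one saddle point on it. At that saddle point the reacting atoms form a ring of five atoms.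

Each number in a solvent rests on single points at the gas-phase geometries, in electronic energy at B3LYP-D3(BJ)/def2-SVP, and is set against the gas phase; the barrier is counted from the complex of the two partners; up to 0.5 kcal/mol counts as about the same. The calculation finds a barrier of 6.1 kcal/mol in the gas phase. The conductor-like model raises the barrier by 1.7 kcal/mol in acetonitrile and raises it by 0.9 kcal/mol in toluene. SMD raises the barrier by 2.2 kcal/mol in acetonitrile and raises it by 1.1 kcal/mol in toluene. The conductor-like model and SMD lie within 0.5 kcal/mol of each other in the barrier, for each solvent. By charge is meant the IAO charge. The labelled atoms are the five ring atoms of the product as drawn, C1, N2 and N4 from the left reactant and C3 and C6 from the right one, and at them C1-C6 and N2-C3 form while N4-N2, C1-N4 and C6-C3 change their bond order. The labelled atoms bear 0.18 e less charge, whatever its sign, at the transition state than at the reactant end of the path. Take 100 steps computed alike whose labelled atoms bear over 0.10 e less charge, signs aside, at the transition state: acetonitrile in the conductor-like model lowers the barrier in 31 of them, leaves it about the same in 36 and raises it in 33; this step is among the 33 with the higher barrier; in SMD acetonitrile raises this step's barrier.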